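At a glance the structures show a three-nitrogen chain and a carbon-carbon triple bond: `C/[N:3]=[N+:2](\C)[N-:6]c1ccc(F)cc1.C[C:8]#[CH:4]>>C[N:3]1[N:2](C)[N:6](c2ccc(F)cc2)[C:8](C)=[CH:4]1`. The forecaster pictured a ring closing across that triple bond. The step drawn here, read from left to right, is a 1,3-dipolar cycloaddition of an azimine to an alkyne. In this step, partner A is `C/[N:3]=[N+:2](\C)[N-:6]c1ccc(F)cc1`, which bears N2, N3 and N6, and partner B is `[CH:4]#[C:8]C`, which bears C4 and C8. N3 carries a methyl group, N2 carries a methyl group and the formal positive charge, and N6 carries the formal negative charge and the fluorinated aryl ring. C4 carries a hydrogen and C8 carries a methyl group. Two bonds form, N3-C4 and N6-C8, and the product holds a five-membered ring of N3, N2, N6, C8 and C4, with C4-C8 drawn as a double bond and N3-N2, formerly double, as a single bond.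

The forecaster reasoned that the barrier would be set by the cost of bending the linear alkyne and the dipole toward the ring geometry, weighed against the stabilization gained from orbital overlap. It reasoned that a dipole so rich in nitrogen would be only weakly stabilized and quite reactive. That reactivity should hold the barrier down, even with an unactivated alkyne and a triple bond that would need considerable bending. The two forming bonds were expected to differ in their advance at the transition state. The aryl-bearing N6 should be the better nucleophile, but it would meet C8, and that methyl-bearing carbon should be less accessible. The accepting orbital of the alkyne should have its larger lobe on the unsubstituted carbon C4, and that carbon would pair with N3. From this the forecaster concluded that N3-C4 should be the shorter bond at the transition state and that N6-C8 should be the longer one. The forecaster reasoned that two strong new sigma bonds would make the step strongly exothermic. It concluded that the transition state should come early, with both distances still far from their final single-bond values.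

The reacting atoms form a ring of five atoms at the saddle point. The optimised transition state has N3-C4 at 2.01 Å at the transition state. The forecast of 2.15 Å for N3-C4 was 0.14 Å too long, which counts as a hit. At the aryl-bearing end of the chain, the same structure has N6-C8 at 2.24 Å. The forecast of 2.30 Å for N6-C8 was 0.06 Å too long, which counts as a hit. The closed ring of the product has N3-C4 at 1.40 Å at the product end of the path and N6-C8 at 1.46 Å.

Bond orders give a second view of the same saddle point. By bond order is meant the Wiberg bond order in the IAO basis, by charge the IAO charge, at B3LYP-D3(BJ)/def2-SVP. The two new links appear as N3-C4 with a bond order of 0.40 at the transition state and N6-C8 with a bond order of 0.30. The framework of the partners appears as N3-N2 with a bond order of 1.29, N2-N6 with a bond order of 1.27 and C4-C8 with a bond order of 2.44. How far have the two new bonds come along the path? N3-C4 stands at 37% of its change in bond order, and N6-C8 stands at 31% of its change in bond order. On average the two forming bonds stand at 34% of their change in bond order, with a synchronicity of 0.91 at the transition state. The blind forecast that the transition state would be early holds: the saddle point is early. Along the path the bonds change in one stage.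

Next come the frontier orbitals. Partner A has the HOMO of partner A at -5.4 eV at B3LYP-D3(BJ)/def2-SVP and the LUMO of partner A at -1.5 eV at B3LYP-D3(BJ)/def2-SVP. Partner B has the HOMO of partner B at -7.3 eV at B3LYP-D3(BJ)/def2-SVP and the LUMO of partner B at 1.3 eV at B3LYP-D3(BJ)/def2-SVP. The gap from the HOMO of partner A to the LUMO of partner B at B3LYP-D3(BJ)/def2-SVP, 6.7 eV, is larger than the gap from the HOMO of partner B to the LUMO of partner A at B3LYP-D3(BJ)/def2-SVP, 5.8 eV.

The energies remain. The level is ωB97M-V/def2-TZVP//B3LYP-D3(BJ)/def2-SVP in the gas phase and the energies are given in electronic energy with zero-point energy, unless something else is named; a barrier is counted from the complex of the two partners. The step as a whole has a reaction energy in electronic energy with zero-point energy between the minima at the two ends of the path at ωB97M-V/def2-TZVP//B3LYP-D3(BJ)/def2-SVP in the gas phase that comes to -45.9 kcal/mol. A split of the climb separates distortion from interaction. The 9.7 kcal/mol of electronic energy to distort partner A, the 11.6 kcal/mol of electronic energy to distort partner B and the electronic interaction energy of -10.3 kcal/mol between them add up to the barrier of 11.0 kcal/mol in electronic energy above the separated molecules at B3LYP-D3(BJ)/def2-SVP in the gas phase. The calculation then arrives at a barrier of 23.9 kcal/mol in electronic energy with zero-point energy above the complex of the two partners at ωB97M-V/def2-TZVP//B3LYP-D3(BJ)/def2-SVP in the gas phase. The blind forecast of 18.0 kcal/mol for the barrier in electronic energy with zero-point energy above the complex of the two partners at ωB97M-V/def2-TZVP//B3LYP-D3(BJ)/def2-SVP in the gas phase was 5.9 kcal/mol too low.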